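Where along its path does the saddle point of this step lie, and where does that place stand among the steps of its class?

The groups on the reacting atoms can be read straight from the drawn reaction, `C/[N:9]=[N+:3](\C)[N-:5]C(=O)C(F)(F)F.C[C:1](CC#N)=[CH2:4]>>C[N:9]1[N:3](C)[N:5](C(=O)C(F)(F)F)[CH2:4][C@@:1]1(C)CC#N`. The azimine `C/[N:9]=[N+:3](\C)[N-:5]C(=O)C(F)(F)F` holds a chain of three nitrogens: N9, N3 and N5. N9, at one end, bears a methyl group and is joined to N3 by a double bond. N3, the central atom of the chain, bears a second methyl group and a formal positive charge. N5, at the other end, bears a formal negative charge and a trifluoroacetyl group. The carbonyl carbon of that group stands next to N5, and the trifluoromethyl group sits on the carbonyl carbon. The alkene `C[C:1](CC#N)=[CH2:4]` has C1 and C4 as the two ends of its carbon-carbon double bond. C4 is a methylene end that carries two hydrogens. C1 carries no hydrogen: it bears a methyl group and a cyanomethyl group, so the cyano group stands one carbon away from C1.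

The step drawn here, read from left to right, is a 1,3-dipolar cycloaddition of an azimine to an alkene.

Two bonds form in this step. N9-C1 forms between the nitrogen end with the methyl group and the alkene carbon with the methyl and cyanomethyl groups. N5-C4 forms between the nitrogen end with the trifluoroacetyl group and the methylene end. N9-N3 drops to a single bond, and C1-C4 drops to a single bond. The drawn product is `C[N:9]1[N:3](C)[N:5](C(=O)C(F)(F)F)[CH2:4][C@@:1]1(C)CC#N`, and the formal charges on N3 and N5 are gone from it. Each of the three nitrogens keeps the group it bore in the azimine. C4 stays a methylene, now bonded to N5 and C1. C1 now has four single bonds: to N9, to C4, to its methyl group and to the cyanomethyl group. The product holds a five-membered ring. Its members run N9, N3, N5, C4, C1 and back to N9. The transition state has the endo shape. The path from the saddle point down to both ends gives the measure for N9-C1 and N5-C4.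

How far a bond has come means the share that it has made of its change in Wiberg bond order between the path's two ends; energies are electronic, at B3LYP-D3(BJ)/def2-SVP, in the gas phase, counted from the complex of the two partners. The barrier comes to 16.3 kcal/mol, the reaction energy to -24.2 kcal/mol. At the saddle point N9-C1 measures 2.17 Å (bond order 0.39) and N5-C4 measures 2.05 Å (bond order 0.40). 41%: so far, on the mean, the two forming bonds have come at the saddle point; over 45 steps of the class, computed alike, the median is 39%, and the middle eight tenths run from 35% to 41%: this step lies at the upper edge of that span, within a point of its end. Of these steps the half with a reaction energy of -26.9 kcal/mol or under has its saddle points at a median of 38%, the other half at 40%: in this class the bonds have come less far at the saddle points of the more downhill steps; this step is of the less downhill half. Beside two other classes computed alike, from the most downhill on, each with its median reaction energy and the median of how far the bonds have come at its saddle points: a retro-Diels-Alder loss of dinitrogen from a 3,6-dihydropyridazine to a diene, 274 steps: -31.5 kcal/mol, 38%; this step's class, 45 steps: -26.9 kcal/mol, 39%; a [2+2] cycloreversion of a beta-lactone to a ketene and a carbonyl compound, 143 steps: +25.4 kcal/mol, 62%. Within 4 points of the median of this step's class: there lie eight of ten or more of its steps, and so much a next step of the class has to allow for; less far the more downhill that next step is.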